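Start with what hangs on the reacting carbons. The open chain `FC(F)(F)/[C:1](=[CH:2]/[CH:5]=[CH2:3])[CH:8]=[CH2:7]` is a triene of six carbons. Its central double bond is C2-C1, and C1 carries the trifluoromethyl group. From C1 a vinyl arm runs out through C8 to the methylene end C7. From C2 the other arm runs through C5 to the methylene end C3. Both ends, C3 and C7, bear only hydrogens. The product `FC(F)(F)[C:1]1=[CH:8][CH2:7][CH2:3][CH:5]=[CH:2]1` is a six-membered ring with two double bonds, and the trifluoromethyl group still sits on C1.

Comparing the two drawings gives the bookkeeping. C3-C7 forms, and that is the only new bond. C3-C5 drops to a single bond, and so does C8-C7. C2-C1 drops to a single bond as well. C5-C2 rises to a double bond, and C1-C8 rises to a double bond. Nothing breaks outright.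

What would one expect from the structures alone? The forecaster reasoned that the trifluoromethyl group on a central carbon would disturb the closure only slightly, so the barrier should stay close to that of the plain parent triene. It reasoned that dispersion-corrected hybrid functionals should land in the usual range for this class of ring closure. The forecaster pictured the new bond and the alternation along the chain as roughly midway at the top, so the transition state should be central. It thought that the bond formation and the shuffling of the double bonds would go hand in hand with no intermediate, so the path should run in one stage.

Now to the computed path, and two conventions come with it. For the energies, what follows is electronic energy at B3LYP-D3(BJ)/def2-SVP in the gas phase wherever nothing else is named, with each barrier counted from the minimum at the reactant end of the path. For the bonds, the bond orders are of Wiberg's kind, in the IAO basis.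

The thing to watch is the gap between the two methylene ends. At the reactant end of the walk, 2% into the stretch of the path in which the bonds change, the electronic energy at B3LYP-D3(BJ)/def2-SVP in the gas phase stands at 6.6 kcal/mol above the minimum at the reactant end of the path; C3-C7 is 2.81 Å long (bond order 0.06).

Where is the top of the hill? According to the calculation, the transition state lies at 50% of the stretch of the path in which the bonds change. On its position, the blind forecast that the transition state would be central holds: judged by how far the bond changes have come, the transition state is central.

The height comes next. The path's own summit corresponds to a barrier in electronic energy above the minimum at the reactant end of the path at B3LYP-D3(BJ)/def2-SVP in the gas phase that comes to 19.2 kcal/mol. A single-point check on the same geometry returns a barrier in electronic energy above the minimum at the reactant end of the path at ωB97M-V/def2-TZVP//B3LYP-D3(BJ)/def2-SVP in the gas phase that comes to 23.5 kcal/mol. Set against the path's own figure, the blind forecast of 31.0 kcal/mol for the barrier in electronic energy above the minimum at the reactant end of the path at B3LYP-D3(BJ)/def2-SVP in the gas phase was 11.8 kcal/mol too high.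

Past the summit, look again at the same two carbons, now close to the product ring. There, 95% into the stretch of the path in which the bonds change, the electronic energy at B3LYP-D3(BJ)/def2-SVP in the gas phase stands at 8.8 kcal/mol below the minimum at the reactant end of the path; C3-C7 is 1.73 Å long (bond order 0.94).

That leaves the question of how the six changes are spread along the way. The blind forecast that the path would run in one stage holds: along the path the bonds change in one stage.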